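As drawn, the azide `N#CC[N:3]=[N+:2]=[N-:9]` carries a cyanomethyl group on N3, while N9 is its free terminal nitrogen and N2 sits between them. The alkene `[CH2:6]=[CH:5]C#N` bears a cyano group on C5 and has an unsubstituted methylene end at C6. In the product `N#CC[N:3]1[N:2]=[N:9][CH2:6][C@H:5]1C#N` a five-membered ring has closed. N3-C5 forms and N9-C6 forms in the same step, and C5-C6 and N2-N3 drop to single bonds.

The forecaster reasoned that the cyano group on the alkene should make it a good partner for the azide. It reasoned that the cyanomethyl group would make the azide a poorer donor, which should offset part of that help. The forecaster thought that the azide would have to bend before the saddle point. On the reaction energy, the forecaster argued that trading two pi bonds for a ring should release energy, while three adjacent nitrogens and the lost conjugation of the cyano group would limit the gain.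

A convention is needed before any value is quoted: unless something else is named, an energy here is an electronic energy at ωB97M-V/def2-TZVP on geometries from B3LYP-D3(BJ)/def2-SVP in the gas phase, and a barrier is counted from the separated molecules. For the climb to the saddle point the calculation gives a barrier of 18.7 kcal/mol in electronic energy above the separated molecules at ωB97M-V/def2-TZVP//B3LYP-D3(BJ)/def2-SVP in the gas phase. The blind forecast of 21.0 kcal/mol for the barrier in electronic energy above the separated molecules at ωB97M-V/def2-TZVP//B3LYP-D3(BJ)/def2-SVP in the gas phase was 2.3 kcal/mol too high. Concerning the energy of the triazoline against its two components, the blind forecast of -27.0 kcal/mol for the reaction energy in electronic energy between the separate, relaxed molecules of the two sides at ωB97M-V/def2-TZVP//B3LYP-D3(BJ)/def2-SVP in the gas phase was 1.7 kcal/mol too high, which counts as a hit.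

The same saddle point can be quoted in other kinds of energy. With vibrations included, going from electronic energy to electronic energy with zero-point energy at B3LYP-D3(BJ)/def2-SVP in the gas phase raises the barrier, counted from the separated molecules, by 1.3 kcal/mol. For the thermal step, going from electronic energy to enthalpy at B3LYP-D3(BJ)/def2-SVP in the gas phase moves the barrier, counted from the separated molecules, by 0.6 kcal/mol, which counts as about the same. The free energy of activation is the difference in free energy between the saddle point and the chosen starting point. In free energy the saddle point stands at a barrier of 32.5 kcal/mol in free energy (low modes after Grimme, 1 atm) above the separated molecules at ωB97M-V/def2-TZVP//B3LYP-D3(BJ)/def2-SVP in the gas phase. Changing the standard state leads to a barrier of 30.6 kcal/mol in free energy (low modes after Grimme, 1 M) above the separated molecules at ωB97M-V/def2-TZVP//B3LYP-D3(BJ)/def2-SVP in the gas phase.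

The remaining choice is the starting point of the count. The two partners form a complex, and from it the optimised structures yield a barrier of 25.3 kcal/mol in electronic energy above the complex of the two partners at ωB97M-V/def2-TZVP//B3LYP-D3(BJ)/def2-SVP in the gas phase. At the level of the geometries, counted from the complex of the two partners the barrier in electronic energy at B3LYP-D3(BJ)/def2-SVP in the gas phase is 8.8 kcal/mol higher than counted from the separated molecules. One caution: in a basis of this size each partner borrows the other's basis functions once the two are close, which lowers the complex and the transition state by a few kcal/mol against the separated molecules (basis-set superposition).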